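Student: When someone quotes the barrier of a step like this one, which number do they actually mean?

Tutor: Take the structures as drawn first: `CC(=O)OC[C:8](=[C:7]=[O:6])[C:1](C)=[O:3].C1C[C:5](=[O:10])C1>>CC(=O)OC[C:8]1=[C:1](C)[O:3][C:5]2(CCC2)[O:10][C:7]1=[O:6]`. In the first molecule C8 is the centre. It is doubly bonded to the ketene carbon C7, which carries O6. It also bears the ketone carbon C1, with its methyl group and O3, and a methylene group that leads to the ester group. The second molecule is a four-membered ring ketone, with O10 on its carbonyl carbon C5. Two bonds form, O3-C5 and C7-O10. The product holds a six-membered ring. C1-C8 rises to a double bond, while O3-C1, C8-C7 and C5-O10 each drop to a single bond. The step drawn here, read from left to right, is a [4+2] cycloaddition of an alpha-oxoketene with a carbonyl compound to a 1,3-dioxin-4-one.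

How high is the saddle point of this step? In which kind of energy is it counted, and from which zero?

The level is ωB97M-V/def2-TZVP//B3LYP-D3(BJ)/def2-SVP in the gas phase and the energies are given in electronic energy, unless something else is named; a barrier is counted from the separated molecules. The calculation gives a barrier of 5.6 kcal/mol in electronic energy above the separated molecules at ωB97M-V/def2-TZVP//B3LYP-D3(BJ)/def2-SVP in the gas phase. Next comes a barrier of 7.2 kcal/mol in electronic energy with zero-point energy above the separated molecules at ωB97M-V/def2-TZVP//B3LYP-D3(BJ)/def2-SVP in the gas phase. The following entry is a barrier of 6.5 kcal/mol in enthalpy above the separated molecules at ωB97M-V/def2-TZVP//B3LYP-D3(BJ)/def2-SVP in the gas phase.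

The next kind is the one that enters the rate constant of a step: the difference between saddle point and starting state once the thermal motion of the molecules at a given temperature is counted in. For this step the climb comes out as a barrier of 20.9 kcal/mol in free energy (harmonic, 1 atm) above the separated molecules at ωB97M-V/def2-TZVP//B3LYP-D3(BJ)/def2-SVP in the gas phase. Treating the low modes differently brings a barrier of 21.1 kcal/mol in free energy (low modes after Grimme, 1 atm) above the separated molecules at ωB97M-V/def2-TZVP//B3LYP-D3(BJ)/def2-SVP in the gas phase. Moving to the molar standard state yields a barrier of 19.2 kcal/mol in free energy (low modes after Grimme, 1 M) above the separated molecules at ωB97M-V/def2-TZVP//B3LYP-D3(BJ)/def2-SVP in the gas phase. Its harmonic counterpart is a barrier of 19.0 kcal/mol in free energy (harmonic, 1 M) above the separated molecules at ωB97M-V/def2-TZVP//B3LYP-D3(BJ)/def2-SVP in the gas phase.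

All of these count from the separated molecules. Turning to the other zero, the step has a barrier of 10.5 kcal/mol in electronic energy above the complex of the two partners at ωB97M-V/def2-TZVP//B3LYP-D3(BJ)/def2-SVP in the gas phase. The free-energy count from that zero stands at a barrier of 13.1 kcal/mol in free energy (low modes after Grimme, 1 atm) above the complex of the two partners at ωB97M-V/def2-TZVP//B3LYP-D3(BJ)/def2-SVP in the gas phase.

How far apart do the two zeros lie at the level of the geometries? Counted from the complex of the two partners the barrier in electronic energy at B3LYP-D3(BJ)/def2-SVP in the gas phase is 6.3 kcal/mol higher than counted from the separated molecules. The depth of the complex is no sharp number here: in a double-zeta basis close partners borrow each other's basis functions, and that lowers both the complex and the transition state by a few kcal/mol against the separated molecules.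

Where does the step lead? The path ends with a -24.4 kcal/mol reaction energy in electronic energy between the minima at the two ends of the path at B3LYP-D3(BJ)/def2-SVP in the gas phase. The final energies show a -24.9 kcal/mol reaction energy in electronic energy between the minima at the two ends of the path at ωB97M-V/def2-TZVP//B3LYP-D3(BJ)/def2-SVP in the gas phase.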